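`F[C:1]([CH:3]=[CH2:9])=[CH2:2].O=C/[CH:8]=[CH:5]/Cl`

The ring in which the bonds change has six atoms: four carbons of a diene, C2, C1, C3 and C9 in chain order, and two carbons of an alkene, C8 and C5. The diene is `F[C:1]([CH:3]=[CH2:9])=[CH2:2]`, a chain of four carbons with two carbon-carbon double bonds joined through a single bond. Its two ends, C2 and C9, are unsubstituted methylene carbons. Of its inner carbons, C1 bears a fluorine atom and C3 a hydrogen atom, so the one substituent of the diene stands on an inner carbon directly next to the end C2. The alkene is `O=C/[CH:8]=[CH:5]/Cl`, an aldehyde with a chlorine atom at the far end of its carbon-carbon double bond. C8 bears the formyl group and a hydrogen atom; C5 bears the chlorine atom and a hydrogen atom. The formyl group and the chlorine atom stand trans across the double bond. The reaction as drawn is `F[C:1]([CH:3]=[CH2:9])=[CH2:2].O=C/[CH:8]=[CH:5]/Cl>>O=C[C@@H:8]1[CH2:2][C:1](F)=[CH:3][CH2:9][C@H:5]1Cl`, and its path is the endo one, with the diene s-cis. The new bond C9-C5 forms between the diene end C9 and the chlorine-bearing C5. The new bond C2-C8 forms between the diene end C2 and the formyl-bearing C8. Within the diene, C3-C1 rises to a double bond, C9-C3 drops to a single bond, and C1-C2 drops to a single bond. In the alkene, C5-C8 drops to a single bond. The product is `O=C[C@@H:8]1[CH2:2][C:1](F)=[CH:3][CH2:9][C@H:5]1Cl`, a six-membered carbocycle with one ring double bond. The fluorine atom stays on C1, now an alkene carbon of the ring, and C3 is the other alkene carbon, still bearing its hydrogen atom. C2 and C9 are now ring methylene groups. The formyl group stays on C8 and the chlorine atom on C5; these are neighbouring ring carbons and both are stereocentres, each drawn with a defined configuration. The methylene carbon C2 stands between C1 and C8 on the ring, and C3 and C9 stand between C1 and C5.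

This reaction's class has a card, which rests on 49 reactions of our own computing; each is, as drawn, a Diels-Alder reaction, and has a path that joins its two ends; all of them are computed here along the path that puts the dienophile's carbonyl, cyano or nitro group endo (under the diene, towards its two inner carbons) and places the carbon that bears it 1,3 to the diene's substituted carbon on the new ring, and pair a 2-substituted open-chain diene with an (E)-1,2-disubstituted alkene. The level is ωB97M-V/def2-TZVP//B3LYP-D3(BJ)/def2-SVP in the gas phase, the energies are electronic, and a barrier counts from the separated molecules. The card's barriers have a median of 19.3 kcal/mol; eight of ten lie between 15.5 kcal/mol and 25.4 kcal/mol. The card's test on itself: each member is left out in turn and given the median of the others; the mean absolute error is 3.1 kcal/mol, and 37% of the estimates lie within two kcal/mol. Left out in its turn, this reaction is given 19.3 kcal/mol. The calculation gives a barrier of 19.0 kcal/mol. Among the card's barriers this one lies inside the span that holds eight of ten. The estimate came out 0.3 kcal/mol too high, a miss smaller than the card's mean error of 3.1 kcal/mol. At the saddle point, C9-C5 measures 2.07 Å to 2.22 Å in eight of ten of the card's reactions, 2.15 Å by the card's estimate and 2.08 Å in the calculation; C2-C8 measures 2.24 Å to 2.47 Å in eight of ten of the card's reactions, 2.32 Å by the card's estimate and 2.45 Å in the calculation. By how far its bonds have changed, this is an early transition state.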